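`C[N+:8]([B-:2](F)(F)[CH2:1][C:9](C(F)(F)F)=[CH2:5])=[CH2:6]>>C[N:8]([B:2](F)F)[CH2:6][CH2:5][C:9](C(F)(F)F)=[CH2:1]`

`C[N+:8]([B-:2](F)(F)[CH2:1][C:9](c1c(F)c(F)c(F)c(F)c1F)=[CH2:5])=[CH2:6]>>C[N:8]([B:2](F)F)[CH2:6][CH2:5][C:9](c1c(F)c(F)c(F)c(F)c1F)=[CH2:1]`

The two reactions drawn here belong to one class: read from left to right, each is a transfer of the allyl group from boron to the imine carbon within the adduct of an allylborane with an imine, over a ring of six, giving an aminoborane.

The single change between the two structures is the group on C9: a trifluoromethyl group in the trifluoromethyl member, a pentafluorophenyl group in the pentafluorophenyl member. Everything else in the drawings is the same. Each reactant is an overall neutral molecule with two formal charges: N8 is positive, B2 is negative, and these two atoms are bonded to each other. N8 also bears a methyl group and is double-bonded to the methylene carbon C6. B2 bears two fluorines and the methylene carbon C1, and C1 is joined to C9, whose double bond runs to the terminal methylene C5.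

In both members the same bonds change. C5-C6 forms and C1-B2 breaks. N8-C6 drops to a single bond, C5-C9 drops to a single bond, and C9-C1 rises to a double bond. The ring of six runs through B2, C1, C9, C5, C6 and N8. C9 is the middle atom of the three-carbon unit and keeps the same three neighbours; it is directly bonded to C1, which loses its bond to boron, and to C5, which gains the bond to C6. The varied group therefore sits next to both of these atoms, and its own atoms take part in no bond that forms or breaks. Each product is an uncharged aminoborane: N8 bears the methyl group, B2 with its two fluorines, and C6. C6 is joined to C5, C5 to C9, and C9 carries the varied group and a double bond to the terminal methylene C1.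

All barriers here come from one level, B3LYP-D3(BJ)/def2-SVP, in the gas phase; gaps of 1.0 kcal/mol or less are left uncalled; for either member a barrier is the height above the reactant at its lowest located minimum; each structure is optimised at B3LYP-D3(BJ)/def2-SVP, and the harmonic frequencies are computed on it at the same level; a zero-point-corrected energy holds the electronic energy and the zero-point energy of the harmonic vibrations.

The barriers in electronic energy are 9.4 kcal/mol for the trifluoromethyl member and 7.1 kcal/mol for the pentafluorophenyl member; between the two lies a gap of 2.3 kcal/mol, the pentafluorophenyl member being the lower.

In the zero-point-corrected energy the calculation gives 9.4 kcal/mol for the trifluoromethyl member and 7.4 kcal/mol for the pentafluorophenyl member, a gap of 2.0 kcal/mol with the pentafluorophenyl member as the lower.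

The change from electronic energy to the zero-point-corrected energy moves the trifluoromethyl member's barrier by 0.0 kcal/mol and the pentafluorophenyl member's by +0.3 kcal/mol; the gap, the pentafluorophenyl member's barrier less the trifluoromethyl member's, goes from -2.3 kcal/mol to -2.0 kcal/mol: a move of 0.3 kcal/mol.

Among 101 counted pairs that 97 reactions of the class form, the same change of the kind of energy moves a barrier by 0.3 kcal/mol in the median and a pair's gap by 0.1 kcal/mol, sizes without sign; eight of ten gaps move by 0.2 kcal/mol or less; counted over the 71 pairs whose gap is called in electronic energy: the same order in the zero-point-corrected energy in 69, the other order in none, too close to call in 2; this pair is among those counted.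

For a further pair of this class, the gap in the zero-point-corrected energy is usually found within 0.2 kcal/mol of the gap in electronic energy; a barrier by itself moves by 0.3 kcal/mol in the median, at least twice as far as a gap (0.1 kcal/mol); what is counted is what the change of the kind of energy does to a pair's gap, not the error of the harmonic treatment.

The gap of this pair moves by 0.3 kcal/mol, which lies beyond the 0.2 kcal/mol that covers eight cases of ten; the order of the two holds, with the pentafluorophenyl member the lower in electronic energy as in the zero-point-corrected energy.

How often such an estimate holds was counted on some computed cases of the class; for further cases it may hold less often.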